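The trifluoromethyl member: `O=c1o[cH:5][c:4](C(F)(F)F)[cH:7][cH:9]1.CS[C:2]#[CH:6]>>CS[C:2]1=[CH:6][C@H:9]2C(=O)O[C@@H:5]1[C:4](C(F)(F)F)=[CH:7]2`

The phenyl member: `O=c1o[cH:5][c:4](-c2ccccc2)[cH:7][cH:9]1.CS[C:2]#[CH:6]>>CS[C:2]1=[CH:6][C@@H:9]2C(=O)O[C@H:5]1[C:4](c1ccccc1)=[CH:7]2`

The two reactions shown share their class: either one, taken from left to right as drawn, is a Diels-Alder reaction of a 2-pyrone with an alkyne.

One thing differs between the two: the group on C4 of the pyrone is a trifluoromethyl group in the trifluoromethyl member and a phenyl group in the phenyl member. Left-hand side, both cases: two molecules, that substituted pyrone and an alkyne with a methylthio group on C2 and a hydrogen on C6. Right-hand side, both cases: one molecule, a bridged bicycle. Its six-membered carbon ring is spanned by a two-atom bridge, made of the carbonyl carbon and the ring oxygen of the pyrone. Note for later: C5 is the pyrone carbon bonded to the ring oxygen, and C9 is the one bonded to the carbonyl carbon. Two bonds form, C9-C6 and C5-C2. No connection between atoms is gone on the right-hand side; what is gone is bond multiplicity. C4-C5 drops to a single bond, C9-C7 drops to a single bond, and the triple bond C6-C2 is a double bond on the right-hand side. C7-C4 rises to a double bond. The changed group sits on C4 on both sides. C4 is an atom whose bonds change: it is one end of C4-C5 and of C7-C4. C4's carbon neighbour C5 carries the new bond C5-C2, and C9, the end of the other new bond, lies two bonds away from C4 by way of C7.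

The four reaction energies are computed at B3LYP-D3(BJ)/def2-SVP for the gas phase; a difference of 1.0 kcal/mol or less is too close to call; above that, the lower reaction energy is the more negative or less positive one; reactants and products keep the structures optimised at B3LYP-D3(BJ)/def2-SVP, where their harmonic frequencies are computed as well; one definition serves both members: right-hand side less left-hand side, taken between the separate, relaxed molecules of the two sides; free energy is meant at 298.15 K, with each molecule as an ideal gas at 1 atm; both reactions join two molecules into one; the entropy lost with the free motion of two molecules enters only the free energy, with a plus sign.

Taken in electronic energy, the reaction energy is -41.4 kcal/mol in the trifluoromethyl member's case and -42.3 kcal/mol in the phenyl member's: too close to call, the difference being 0.9 kcal/mol.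

The trifluoromethyl member's reaction energy in free energy amounts to -22.9 kcal/mol, the phenyl member's to -24.0 kcal/mol, so that the phenyl member lies 1.1 kcal/mol lower.

Subtracting the trifluoromethyl member's reaction energy from the phenyl member's gives the energy of a formal exchange: the phenyl member's reaction forwards, the trifluoromethyl member's backwards.

The shifts from electronic energy to free energy are +18.5 kcal/mol (the trifluoromethyl member) and +18.3 kcal/mol (the phenyl member); with its sign, the difference is -0.9 kcal/mol before and -1.1 kcal/mol after the change, 0.2 kcal/mol apart.

For this class the count runs over 533 pairs, which draw on 315 reactions: signs aside, the median is 17.9 kcal/mol for a reaction energy's shift and 0.6 kcal/mol for a difference's change, and 1.9 kcal/mol bounds the change in eight pairs out of ten; a lower member is named in electronic energy in 414 pairs; in free energy that member stays lower in 359, gives way in 2, and the call is too close in 53; this pair was itself counted.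

For one more pair from the class, the difference in electronic energy serves as the estimate in free energy, to within 1.9 kcal/mol eight times out of ten; of the 414 ranked pairs the ranking survives in 359; the 0.6 kcal/mol of a difference compares with 17.9 kcal/mol for a reaction energy on its own: at least double; agreement between the two settings is counted; the accuracy of the harmonic treatment is a separate matter.

The rule, applied to this pair, misses by 0.2 kcal/mol, within the 1.9 kcal/mol allowed; and a ranking is possible in free energy (the phenyl member lower) but not in electronic energy.

How often such an estimate holds was counted on some computed cases of the class; for further cases it may hold less often.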